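`C[C:2]1(C)[CH:1]=[CH:9][C:7](c2ccc(F)cc2)=[CH:6][S:3]1>>C[C:2](C)=[CH:1]/[CH:9]=[C:7](/c1ccc(F)cc1)[CH:6]=[S:3]`

`CC[C:7]1=[CH:6][S:3][C:2](C)(C)[CH:1]=[CH:9]1>>CC/[C:7]([CH:6]=[S:3])=[CH:9]/[CH:1]=[C:2](C)C`

The two reactions shown share their class: either one, taken from left to right as drawn, is a six-electron ring opening of a 2H-thiopyran, in which the bond from sulfur to the saturated ring carbon breaks, to an open-chain thiocarbonyl compound with a cis middle double bond.

The 4-fluorophenyl member and the ethyl member share the same ring of six atoms on the left-hand side, one sulfur and five carbons, and in each a pair of methyl groups stands on the saturated ring carbon. The right-hand side of each member is an open chain that ends in a thiocarbonyl group at one terminus and in the carbon bearing the two methyl groups at the other. The bond changes are the same in both reactions. The S3-C2 bond of the left-hand side is gone on the right-hand side, and S3 and C2 are now the two termini of the chain. S3-C6 rises to a double bond. C2-C1 rises to a double bond. C9-C7 rises to a double bond. C1-C9 drops to a single bond. C7-C6 drops to a single bond.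

The one group that is changed stands on C7: a 4-fluorophenyl group in the 4-fluorophenyl member, an ethyl group in the ethyl member. On each side of each reaction the group is attached directly to C7, an atom whose own bonds to C6 and C9 change. C7 is neither end of the bond that breaks: C6 lies between C7 and S3, and C9 and C1 lie between C7 and C2.

The structures of reactants and products were optimised once, in the gas phase, and both media use them; a difference of 1.0 kcal/mol or less is too close to call; above that, the lower reaction energy is the more negative or less positive one; right-hand side less left-hand side, taken between the reactant and the product, each at its lowest located minimum: that is either member's reaction energy; neither the kind of energy nor the level changes: each number is an electronic reaction energy at B3LYP-D3(BJ)/def2-SVP.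

For the reaction energy in the gas phase the calculation returns 13.1 kcal/mol for the 4-fluorophenyl member and 10.5 kcal/mol for the ethyl member; the ethyl member's reaction energy is the lower of the two, by 2.6 kcal/mol.

The reaction energies in a conductor-like polarizable continuum model of toluene are 12.0 kcal/mol (the 4-fluorophenyl member) and 9.6 kcal/mol (the ethyl member): the ethyl member is lower in reaction energy by 2.4 kcal/mol.

Subtracting the 4-fluorophenyl member's reaction energy from the ethyl member's gives the energy of a formal exchange: the ethyl member's reaction forwards, the 4-fluorophenyl member's backwards.

Between the gas phase and the conductor-like model of toluene the shifts in reaction energy are -1.1 kcal/mol for the 4-fluorophenyl member, -0.9 kcal/mol for the ethyl member; the difference reads -2.6 kcal/mol in the gas phase and -2.4 kcal/mol in the conductor-like model of toluene and so changes by 0.2 kcal/mol.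

In this class, where 222 pairs of 205 reactions are counted, one reaction energy shifts by 0.7 kcal/mol and a pair's difference by 0.3 kcal/mol (median sizes); in eight pairs out of ten the difference changes by 0.6 kcal/mol at most; ranking is possible in the gas phase for 181 pairs: in the conductor-like model of toluene the ranking comes out the same in 177, opposite in none, too close to call in 4; that count includes this pair.

Looking ahead to the next pair of this class, carry the difference in the gas phase over unchanged; eight times out of ten the difference in the conductor-like model of toluene lies within 0.6 kcal/mol of that; the lower member stays the lower in 177 of 181 pairs that can be ranked; one reaction energy alone shifts by 0.7 kcal/mol in the median, at least double the 0.3 kcal/mol of a difference; the accuracy of the continuum model is not what these counts test.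

This pair's own difference changes by 0.2 kcal/mol between the two settings, within the rule's 0.6 kcal/mol; the ethyl member stays the lower member, in the gas phase and in the conductor-like model of toluene.

How often such an estimate holds was counted on some computed cases of the class; for further cases it may hold less often.

The gas-phase reaction energies are better taken from ωB97M-V/def2-TZVP, which on the same geometries gives +19.4 kcal/mol for the 4-fluorophenyl member and +17.5 kcal/mol for the ethyl member.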